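`CCOC(=O)[C:2]#[N+:5][S-:9].C[C:3](C)=[CH:6]C=O`

C2-C6 and S9-C3 are the two bonds that have to be made in `CCOC(=O)[C:2]#[N+:5][S-:9].C[C:3](C)=[CH:6]C=O>>CCOC(=O)[C:2]1=[N:5][S:9][C:3](C)(C)[C@H:6]1C=O`. Two others change on the way: C2-N5, triple as drawn on the left, drops to a double bond, and C6-C3, double as drawn on the left, drops to a single bond.

That much is only what the drawing demands, and it is worth reading atom by atom. On the left, C2 carries the ester group and is triply bonded to N5. N5 bears a formal positive charge and is bonded to S9, which bears a formal negative charge. In the other molecule, C3 carries two methyl groups, and C6 carries a formyl group and one hydrogen. The molecule on the right holds a five-membered ring. In that ring, S9 stands between N5 and C3, and C6 stands between C3 and C2.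

The step drawn here, read from left to right, is a 1,3-dipolar cycloaddition of a nitrile sulfide to an alkene.

A name gives no height and no distance, so the questions stay open. Does the path stop anywhere between its two ends? Where on the path does the transition state lie, and how high is it? And do C2-C6 and S9-C3 change together, or one after the other?

Answering any of this requires definitions. What counts as an energy has to be fixed, and so does what counts as a bond order. Unless something else is named, an energy here is an electronic energy at B3LYP-D3(BJ)/def2-SVP in the gas phase, and a barrier is counted from the complex of the two partners. Bond orders are Wiberg bond orders in the IAO basis.

The count of stages comes first. The path has a single stage.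

Now to the atoms themselves. The distances to watch are those of the two new bonds, and a point near the start of the stretch gives a reference for them. At 3% of the stretch of the path in which the bonds change the electronic energy at B3LYP-D3(BJ)/def2-SVP in the gas phase is 5.6 kcal/mol above the complex of the two partners, with C2-C6 at 2.65 Å (bond order 0.05), S9-C3 at 3.00 Å (0.07).

Where along this stretch is the top? The transition state comes at 34% of the stretch of the path in which the bonds change. What does that place make of the transition state? Judged by how far the bond changes have come, the transition state is early. And how high is it? The climb comes out as a 10.4 kcal/mol barrier in electronic energy above the complex of the two partners at B3LYP-D3(BJ)/def2-SVP in the gas phase. Beside it stands a 12.4 kcal/mol barrier in electronic energy above the complex of the two partners at ωB97M-V/def2-TZVP//B3LYP-D3(BJ)/def2-SVP in the gas phase.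

That leaves the two new bonds, and a sceptic asks about them twice: once at the saddle point, and once across the whole stretch. How do they stand against each other at the saddle point? S9-C3 and C2-C6 are about equally far along at the transition state. And where does each one pass the midpoint of its change? C2-C6 reaches half of its change at 50% of the stretch of the path in which the bonds change. S9-C3 reaches half of its change at 51% of that stretch.

What remains to look at is the closing part of the stretch, with the same two distances in view. At 98% of the stretch of the path in which the bonds change the electronic energy at B3LYP-D3(BJ)/def2-SVP in the gas phase is 25.3 kcal/mol below the complex of the two partners, with C2-C6 at 1.57 Å (bond order 0.94), S9-C3 at 2.08 Å (0.84). At 98% of that stretch the path is not yet at its end: the energy there lies 7.9 kcal/mol above the minimum at the product end of the path. The calculation gives a reaction energy in electronic energy between the minima at the two ends of the path at B3LYP-D3(BJ)/def2-SVP in the gas phase that comes to -33.2 kcal/mol. With the geometries unchanged, a better level, ωB97M-V/def2-TZVP, gives this step a reaction energy of -46.3 kcal/mol.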